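In `Clc1ccccc1[C:8]#[N+:1][O-:7].C1[CH:3]=[CH:6]1>>Clc1ccccc1[C:8]1=[N:1][O:7][C@H:6]2C[C@@H:3]12` two bonds have to be made, C8-C3 and O7-C6, and none has to be broken outright. The step drawn here, read from left to right, is a 1,3-dipolar cycloaddition of a nitrile oxide to an alkene. One reactant, `[O-:7][N+:1]#[C:8]c1ccccc1Cl`, is a benzene ring that bears a chlorine atom on one carbon and, on the neighbouring ring carbon, the chain of C8, N1 and O7, drawn with a formal positive charge on N1 and a formal negative charge on O7. The other, `[CH:6]1=[CH:3]C1`, is cyclopropene: a three-membered ring of C3, C6 and one methylene carbon, with a hydrogen on each of C3 and C6. C8-N1, drawn as a triple bond in the reactant, is a double bond in the product, and C3-C6 drops to a single bond. The product, `Clc1ccccc1[C:8]1=[N:1][O:7][C@H:6]2C[C@@H:3]12`, carries no formal charges. Its ring of C8, N1, O7, C6 and C3 shares an edge with the three-membered ring, and the chlorinated aryl group stands on C8. C3 and C6 are drawn as stereocentres, each with one hydrogen. As its zero a barrier has the separated molecules; nothing was optimised in a solvent model: the gas-phase geometries are kept, and the energy in such a model is computed on them as they are; all barriers rest on electronic energies from B3LYP-D3(BJ)/def2-SVP. For this step a barrier of 5.8 kcal/mol in the gas phase stands beside one of 6.5 kcal/mol in a conductor-like polarizable continuum model of toluene, and the shift is +0.7 kcal/mol. Across the 1,540 steps counted in this class, the shift of the barrier has +0.9 kcal/mol as its median and +0.5 kcal/mol to +1.5 kcal/mol as the span of eight in ten; this step is one of the counted; it lies within that span. When a further step of the class is taken up, its barrier in the gas phase plus 0.9 kcal/mol stands for the one in the conductor-like model of toluene; the margin that goes with the estimate is 0.6 kcal/mol (so far does the span reach from its median); no error of a continuum model is in that margin, only the spread of the shift; the margin of this class is larger than half of its median shift (0.6 kcal/mol against 0.9 kcal/mol): in eight of ten counted steps the barrier shifts the same way, by +0.5 kcal/mol at one end and +1.5 kcal/mol at the other. For the step at hand, 5.8 kcal/mol plus 0.9 kcal/mol gives 6.7 kcal/mol; the barrier computed in the conductor-like model of toluene is 6.5 kcal/mol; the two lie 0.2 kcal/mol apart, inside the margin; with nothing added the gap would be 0.7 kcal/mol.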